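Start with what the drawing shows, before asking anything of the calculation: `C/[N+:7]([CH2-:6])=[CH:8]/[C:1](C)=O.C[CH:9]=[CH2:5]>>C[N:7]1[CH2:6][C@@H:9](C)[CH2:5][C@@H:8]1[C:1](C)=O`. The dipole `C/[N+:7]([CH2-:6])=[CH:8]/[C:1](C)=O` has a methyl group on N7 and an acetyl group on C8, while C6 is a bare methylene end with a formal negative charge. The alkene `C[CH:9]=[CH2:5]` has its methyl group on C9, and C5 is its bare methylene end. Two bonds form, C8-C5 and C6-C9. The drawn product holds a five-membered ring.

The second reaction keeps this dipole and replaces one group: `C/[N+:7]([CH2-:6])=[CH:8]/[C:1](C)=O.CC(=O)O[CH:9]=[CH2:5]>>CC(=O)O[C@H:9]1[CH2:6][N:7](C)[C@H:8]([C:1](C)=O)[CH2:5]1`. Its alkene is `CC(=O)O[CH:9]=[CH2:5]`, with an acetoxy group where the methyl group stood. The change therefore sits directly on C9, an atom that gains a bond.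

What should such a replacement do? The forecaster reasoned that the bare C6 would be the strongly nucleophilic end of the dipole and that the acetyl-bearing C8 would be the stabilized end. It expected the methyl group to leave the alkene nearly unpolarized. The forecaster argued that the oxygen lone pair of the acetoxy group would enrich C5 and deplete C9. That polarization should suit the dipole, with C6 attacking the depleted C9. The forecaster thought that the acetoxy group would also bring some extra cost from its size. The forecaster concluded that the acetoxy member should have the lower barrier, and it judged how wide the gap would be.

What has to be known now is the height of each barrier, and unless the sentence names something else, read every energy as electronic energy at ωB97M-V/def2-TZVP on geometries from B3LYP-D3(BJ)/def2-SVP in the gas phase and every barrier as measured from the separated molecules. The members are compared by their endo transition states, and the exo ones are left out. As to the ranking of the two members, the blind forecast that the acetoxy member would have the lower barrier holds: the barrier in electronic energy above the separated molecules at ωB97M-V/def2-TZVP//B3LYP-D3(BJ)/def2-SVP in the gas phase for the acetoxy member, 5.3 kcal/mol, is lower than that for the methyl member, 7.4 kcal/mol. Expressed as a single gap, the barrier in electronic energy above the separated molecules at ωB97M-V/def2-TZVP//B3LYP-D3(BJ)/def2-SVP in the gas phase of the acetoxy member lies 2.1 kcal/mol below that of the methyl member. The blind forecast of 2.0 kcal/mol for the gap by which the acetoxy member would lie below the other, both barriers taken in electronic energy above the separated molecules at ωB97M-V/def2-TZVP//B3LYP-D3(BJ)/def2-SVP in the gas phase, came out 0.1 kcal/mol too small, which counts as a hit.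

Can anything at the saddle point be set beside that gap? The terms need fixing before any comparison: by bond order is meant the Wiberg bond order in the IAO basis, by charge the IAO charge, at B3LYP-D3(BJ)/def2-SVP. The transition state is early in both members.

The acetoxy group stands on C9. The bond to ask about next is therefore C6-C9, and with it C8-C5 at the other end of the alkene. Taking the members one at a time, C8-C5 at the transition state of the methyl member, 2.50 Å, is longer than C6-C9, 2.21 Å. For the other member, C8-C5 at the transition state of the acetoxy member, 2.48 Å, is longer than C6-C9, 2.19 Å.

Do the two members differ in these bonds or at the ends of the dipole? The two members are about the same in the C8-C5 distance, the C6-C9 distance, the charge on C8 and the charge on C6, all at the transition state.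

What then of the atom that carries the change? The charge on C9 at the transition state of the acetoxy member, 0.02 e, is more positive than that at the transition state of the methyl member, -0.14 e. And on the other alkene carbon? The optimised structures have -0.30 e on C5 at the transition state of the methyl member, beside -0.32 e on C5 at the transition state of the acetoxy member.

Where does each step end? The methyl member comes to a reaction energy of -56.8 kcal/mol in electronic energy between the separate, relaxed molecules of the two sides at ωB97M-V/def2-TZVP//B3LYP-D3(BJ)/def2-SVP in the gas phase for the methyl member. The acetoxy member comes to a reaction energy of -57.8 kcal/mol in electronic energy between the separate, relaxed molecules of the two sides at ωB97M-V/def2-TZVP//B3LYP-D3(BJ)/def2-SVP in the gas phase for the acetoxy member.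

One question remains: what do the barriers look like at the level that supplied the geometries? The barrier in electronic energy above the separated molecules at B3LYP-D3(BJ)/def2-SVP in the gas phase for the methyl member, 3.5 kcal/mol, is higher than that for the acetoxy member, 1.3 kcal/mol.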